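`C/[CH:3]=[CH:6]/[CH:1]=[CH2:2].CNC(=O)[CH:7]=[CH2:8]`

I start with the bonds. C2-C7 forms. C3-C8 forms. These are the two new bonds between the diene `C=C/C=C/C` and the alkene `C=CC(=O)NC`. With labels the whole step is `C/[CH:3]=[CH:6]/[CH:1]=[CH2:2].CNC(=O)[CH:7]=[CH2:8]>>CNC(=O)[C@@H:7]1[CH2:2][CH:1]=[CH:6][C@@H:3](C)[CH2:8]1`.

Now the bonds that are already there. C2-C1 drops to a single bond. C6-C3 drops to a single bond. C7-C8 drops to a single bond. C1-C6 rises to a double bond. The product `CNC(=O)[C@@H:7]1[CH2:2][CH:1]=[CH:6][C@@H:3](C)[CH2:8]1` is a cyclohexene. C3 carries the methyl group. C7 carries the amide group.

At the saddle point the reacting atoms form a ring of six atoms. The diene is s-cis there, and the approach is exo. I take that as given and move on.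

Now I need an energy, so I fix the convention: the level is B3LYP-D3(BJ)/def2-SVP in the gas phase and the energies are given in electronic energy, unless something else is named; a barrier is counted from the separated molecules. The saddle point and the minima on both sides were optimised at this level. Every other level is a single point on those structures.

What do I want to know? How high is the barrier at the geometry's own level? What does each of the other levels do to it? By how much does the number differ from one level to the next?

I take the shifts before the barriers. I begin with the level that keeps the same name apart from one term: in electronic energy in the gas phase, the change from B3LYP-D3(BJ)/def2-SVP to B3LYP/def2-SVP//B3LYP-D3(BJ)/def2-SVP raises the barrier, counted from the separated molecules, by 9.9 kcal/mol. Next level: in electronic energy in the gas phase, the change from B3LYP-D3(BJ)/def2-SVP to PBE0-D3(BJ)/def2-SVP//B3LYP-D3(BJ)/def2-SVP lowers the barrier, counted from the separated molecules, by 2.0 kcal/mol. Then the third: in electronic energy in the gas phase, the change from B3LYP-D3(BJ)/def2-SVP to ωB97X-D/def2-SVP//B3LYP-D3(BJ)/def2-SVP raises the barrier, counted from the separated molecules, by 3.8 kcal/mol. The remaining level is the one with the other basis set: in electronic energy in the gas phase, the change from B3LYP-D3(BJ)/def2-SVP to ωB97M-V/def2-TZVP//B3LYP-D3(BJ)/def2-SVP raises the barrier, counted from the separated molecules, by 6.2 kcal/mol.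

Now the barriers themselves. I start at the geometry's own level, where the calculation finds an 11.6 kcal/mol barrier in electronic energy above the separated molecules at B3LYP-D3(BJ)/def2-SVP in the gas phase. The next entry is a 21.5 kcal/mol barrier in electronic energy above the separated molecules at B3LYP/def2-SVP//B3LYP-D3(BJ)/def2-SVP in the gas phase. After it I note a 9.6 kcal/mol barrier in electronic energy above the separated molecules at PBE0-D3(BJ)/def2-SVP//B3LYP-D3(BJ)/def2-SVP in the gas phase. Then comes a 15.4 kcal/mol barrier in electronic energy above the separated molecules at ωB97X-D/def2-SVP//B3LYP-D3(BJ)/def2-SVP in the gas phase. The list of barriers closes with a 17.7 kcal/mol barrier in electronic energy above the separated molecules at ωB97M-V/def2-TZVP//B3LYP-D3(BJ)/def2-SVP in the gas phase.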